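The reaction as drawn is `FC(F)(F)Oc1ccc[n:6][c:7]1[N:8]=[N+:5]=[N-:3]>>FC(F)(F)Oc1ccc[n:6]2[n:3][n:5][n:8][c:7]12`. C7 carries the azide chain, attached through N8, and its ring neighbour on one side is the ring nitrogen N6. On the other side of C7 stands the ring carbon that bears the trifluoromethoxy group. The chain runs from N8 through N5 to the terminal N3, with a formal plus charge on N5 and a formal minus charge on N3.

What has to happen to get from left to right? The end of the chain, N3, has to reach N6. The one new bond in the drawing is N6-N3, and no bond breaks. The chain keeps its sequence of atoms, and the path now runs from C7 through N8, N5 and N3 to N6 and back to C7. N6 and C7 are the two atoms shared by the rings of the product. The product holds a five-membered ring fused to the original six-membered ring. The left side of the drawing carries two formal charges, and the right side carries none.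

As drawn, from left to right, this step is an azide-tetrazole ring closure.

At which level was the path located? The saddle point and the minima on both sides were optimised at B3LYP-D3(BJ)/def2-SVP, and each other level in this text is a single point on those geometries. How high is the barrier at the geometry's own level? What do three other levels give on the same structures? Which side of the drawn equation lies lower in energy at each of the four levels?

Start with the height of the barrier. What follows is electronic energy at B3LYP-D3(BJ)/def2-SVP in the gas phase wherever nothing else is named, with each barrier counted from the reactant at its lowest located minimum. For this step the calculation has a barrier in electronic energy above the reactant at its lowest located minimum at B3LYP-D3(BJ)/def2-SVP in the gas phase that comes to 22.5 kcal/mol.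

What do the single points give? The first changes the basis set alone and yields a barrier in electronic energy above the reactant at its lowest located minimum at B3LYP-D3(BJ)/def2-TZVP//B3LYP-D3(BJ)/def2-SVP in the gas phase that comes to 22.7 kcal/mol. The second brings in another functional on that basis set, with a barrier in electronic energy above the reactant at its lowest located minimum at PBE0-D3(BJ)/def2-TZVP//B3LYP-D3(BJ)/def2-SVP in the gas phase that comes to 22.1 kcal/mol as its result. The third brings in one more functional on that basis set and gives a barrier in electronic energy above the reactant at its lowest located minimum at ωB97X-D/def2-TZVP//B3LYP-D3(BJ)/def2-SVP in the gas phase that comes to 24.1 kcal/mol.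

Now the two sides of the equation, the azide and the fused product. The geometry's own level has a reaction energy of 3.2 kcal/mol in electronic energy between the separate, relaxed molecules of the two sides at B3LYP-D3(BJ)/def2-SVP in the gas phase. The first single point has a reaction energy of 3.1 kcal/mol in electronic energy between the separate, relaxed molecules of the two sides at B3LYP-D3(BJ)/def2-TZVP//B3LYP-D3(BJ)/def2-SVP in the gas phase. Next comes a reaction energy of -2.7 kcal/mol in electronic energy between the separate, relaxed molecules of the two sides at PBE0-D3(BJ)/def2-TZVP//B3LYP-D3(BJ)/def2-SVP in the gas phase. The third single point has a reaction energy of -1.4 kcal/mol in electronic energy between the separate, relaxed molecules of the two sides at ωB97X-D/def2-TZVP//B3LYP-D3(BJ)/def2-SVP in the gas phase.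

How far does each single point lie from the barrier at the geometry's own level? Take them in the same sequence. For the first, in electronic energy in the gas phase, the change from B3LYP-D3(BJ)/def2-SVP to B3LYP-D3(BJ)/def2-TZVP//B3LYP-D3(BJ)/def2-SVP moves the barrier, counted from the reactant at its lowest located minimum, by 0.2 kcal/mol, which counts as about the same. For the second, in electronic energy in the gas phase, the change from B3LYP-D3(BJ)/def2-SVP to PBE0-D3(BJ)/def2-TZVP//B3LYP-D3(BJ)/def2-SVP moves the barrier, counted from the reactant at its lowest located minimum, by 0.4 kcal/mol, which counts as about the same. For the third, in electronic energy in the gas phase, the change from B3LYP-D3(BJ)/def2-SVP to ωB97X-D/def2-TZVP//B3LYP-D3(BJ)/def2-SVP raises the barrier, counted from the reactant at its lowest located minimum, by 1.6 kcal/mol.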